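`CC(=O)c1ccc(-c2cn[c:8]([N:4]=[N+:1]=[N-:9])[n:3]c2)cc1`

I start with what is drawn. A six-membered ring holds two nitrogens. The azide group stands on C8, joined through N4. C8 is also bonded to the ring nitrogen N3. The azide end, N9, carries the formal negative charge, and the central N1 the positive one. The ring carbon opposite C8 bears a phenyl ring, and an acetyl group stands opposite the link on that phenyl ring.

Here is the step: `CC(=O)c1ccc(-c2cn[c:8]([N:4]=[N+:1]=[N-:9])[n:3]c2)cc1>>CC(=O)c1ccc(-c2cn[c:8]3[n:4][n:1][n:9][n:3]3c2)cc1`.

As drawn, from left to right, this step is an azide-tetrazole ring closure.

I count the changes. The product as drawn has a five-membered ring fused to the six-membered ring. N3-N9 forms. No bond breaks as drawn. So my questions are these. How long is the new bond at the saddle point? What has happened to C8-N4 and N1-N9 by then? Which end of the new bond gives up electrons? How high is the climb, and where does it end?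

I take the length now. The transition state has an N3-N9 distance of 1.93 Å at the transition state, and the path finishes with an N3-N9 distance of 1.35 Å at the product end of the path. The path runs in one stage.

Next, the bonding. The charges are IAO charges and the bond orders are of Wiberg's kind, in the IAO basis. The saddle point carries a bond order of 0.48 for N3-N9 at the transition state, beside a bond order of 1.22 for C8-N4 and a bond order of 2.07 for N1-N9. N3-N9 has covered 39% of the way to its product bond order. This is an early transition state.

Now the electrons. The ring nitrogen goes from -0.33 e on N3 at the reactant end of the path to -0.19 e on N3 at the transition state. The azide end goes from -0.12 e on N9 at the reactant end of the path to -0.06 e on N9 at the transition state.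

On to the energy. The level is B3LYP-D3(BJ)/def2-SVP in the gas phase and the energies are given in electronic energy, unless something else is named; a barrier is counted from the minimum at the reactant end of the path. In the calculation, on the geometries optimised at B3LYP-D3(BJ)/def2-SVP, the saddle point's and those of the minima on both sides, the barrier in electronic energy above the minimum at the reactant end of the path in the gas phase comes to 25.0 kcal/mol at B3LYP-D3(BJ)/def2-SVP, 22.1 kcal/mol at B3LYP-D3(BJ)/6-31G(d), 24.1 kcal/mol at PBE0-D3(BJ)/def2-TZVP and 24.2 kcal/mol at ωB97M-V/def2-TZVP. I finish at the far side of the path, where the step ends with a 6.6 kcal/mol reaction energy in electronic energy between the minima at the two ends of the path at B3LYP-D3(BJ)/def2-SVP in the gas phase.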